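Which bonds have to be made and broken to get from one side of `COc1cccc(-c2cc[n:9][c:5]([N:2]=[N+:3]=[N-:4])c2)c1>>COc1cccc(-c2cc[n:9]3[c:5](c2)[n:2][n:3][n:4]3)c1` to the other?

As drawn, from left to right, this step is an azide-tetrazole ring closure.

Take the bonds by their labels. N9-N4 forms, and the drawing has no bond that breaks. C5-N2 gains double-bond character, starting from the single bond that ties the azide chain to the ring carbon in the reactant.

Now look at the two molecules, one at a time. The reactant is a pyridine ring with two substituents. N9 is the ring nitrogen, with two ring neighbours and nothing else attached, and C5 is one of those neighbours. C5 carries the azide group, a chain of three nitrogens running N2, N3, N4. N3 bears a formal positive charge and the terminal N4 a formal negative charge. The other substituent is a methoxyphenyl group, attached at the ring carbon para to N9, with its methoxy group meta to the link between the two rings.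

In the product, the end of the chain is bonded to the ring nitrogen, and the drawing carries no formal charges. N9, C5, N2, N3 and N4 make up a five-membered tetrazole ring, which shares C5 and N9 with the six-membered ring. N9 now has three bonds, each of them in a ring.

A solvent model enters by single points alone, on the geometries optimised in the gas phase; the level is B3LYP-D3(BJ)/def2-SVP throughout, and the kind of energy is electronic; every barrier is taken from the reactant at its lowest located minimum.

For this step the calculation gives a barrier of 20.6 kcal/mol in the gas phase and of 19.2 kcal/mol in a conductor-like polarizable continuum model of acetonitrile, a shift of -1.4 kcal/mol with the change of medium.

Across the 414 steps counted in this class, the shifts centre on a median of -1.2 kcal/mol, with eight of ten inside -1.8 kcal/mol to -0.5 kcal/mol; this step, itself counted, lies within that span.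

As for a further step of this class, take 1.2 kcal/mol off its barrier in the gas phase to estimate the one in the conductor-like model of acetonitrile; that estimate has a margin of 0.7 kcal/mol (so far does the span reach from its median); the margin is as wide as the shift scatters in the class and says nothing of a model's accuracy; at 0.7 kcal/mol the margin is over half of the median's 1.2 kcal/mol: the rule says which way the barrier shifts rather than how far.

This step's barrier by the rule is 20.6 kcal/mol less 1.2 kcal/mol, which is 19.4 kcal/mol; the calculation in the conductor-like model of acetonitrile gives 19.2 kcal/mol, a distance of 0.2 kcal/mol, inside the margin; without the 1.2 kcal/mol of the rule the gap is 1.4 kcal/mol.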